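On seeing the two structures, the forecaster thought of what the ring would have to give up. The reaction in question is `O=C([c:12]1c([c:2](C(=O)/C=C/c2ccc3ccccc3c2)[c:4](C)[cH:11][c:5]1[O:10][CH2:8][CH:7]=[CH2:3])-c1ccccc1)/C=C/c1ccc2ccccc2c1>>c1cccc2ccc(cc12)/C=C/C([C:12]1[C:5](=[O:10])[C@H:11]([CH2:3][CH:7]=[CH2:8])[C:4](C)=[C:2](C=1c1ccccc1)C(=O)/C=C/c1ccc2c(c1)cccc2)=O`. In kind, the step is the Claisen rearrangement of an allyl aryl ether.

In the reactant, O10 links the ring carbon C5 to C8 of the allyl chain. C8, C7 and C3 make up that chain, with C3 as its methylene end. C11, next to C5, carries a hydrogen. C12, on the other side of C5, carries an acyl group, and C2 carries a second one. C4 carries a methyl group. As drawn, C3-C11 forms and C8-O10 breaks. O10-C5 becomes a double bond, C7-C8 rises to a double bond, and C3-C7 turns into a single bond. In the ring, C4-C2 turns into a double bond, and C5-C11, C11-C4 and C5-C12 drop to single bonds. In the product, C11 carries the allyl group through C3, and C5 is a ketone carbon.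

The forecaster reasoned that the ring would surrender its aromatic stabilisation in the product. That loss should push the barrier up. The forecaster argued that the two acyl groups would withdraw electron density. This should make the aryloxy fragment a better leaving partner, and it should loosen C8-O10. The barrier should then sit slightly below that of the parent ether. The forecaster judged this help to be partial, since it assumed that the acyl groups were twisted out of the ring plane. It thought the acyl group at C12 would push the allyl chain toward C11 and favour the reactive arrangement a little. A mild hindrance was expected from the methyl group on C4. The conjugation of the dienone with its acyl groups was thought to help somewhat.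

For the geometry, the forecaster pictured both partial bonds as long. It reasoned that C3-C11 should be slightly the longer of the two, since bond breaking should outrun bond making with help from the acyl groups.

Now to the calculation. OrbMol v2 (a neural network potential) produced both energies and geometries. Gas-phase electronic energy is meant, counted from the minimum at the start of the path, except where stated.

Reactant and product stand apart by a 7.1 kcal/mol reaction energy between the path's two minima. For the step itself, the calculation arrives at a barrier that comes to 35.0 kcal/mol. The blind guess of 34.0 kcal/mol for the barrier proved 1.0 kcal/mol too low. One initial conformer lies behind the barrier.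

What does the saddle point look like? GFN2-xTB yielded the bond orders, of Wiberg's kind. The two bonds that form and break appear there as C3-C11 with a bond order of 0.34 at the saddle and C8-O10 with a bond order of 0.33. The allyl chain has C7-C8 with a bond order of 1.48 and C3-C7 with a bond order of 1.46. Around the oxygen-bearing carbon the same structure has O10-C5 with a bond order of 1.42, C5-C11 with a bond order of 1.20 and C5-C12 with a bond order of 1.16. Across the ring stand C11-C4 with a bond order of 1.25 and C4-C2 with a bond order of 1.49.

Distances remain. The reactant has C8-O10 at 1.44 Å in the path's first minimum, and the saddle point has C8-O10 measuring 2.07 Å in the transition structure. The forecast of 2.20 Å for C8-O10 lay 0.13 Å too long. For the forming bond, the product has C3-C11 at 1.56 Å at the path's end, and the saddle point has a C3-C11 distance of 2.17 Å at the transition state. The forecast of 2.30 Å for C3-C11 proved 0.13 Å too long. The potential imitates ωB97M-V in def2-TZVPD. To match DFT on steps of this kind, the energy of the saddle point was lowered by three tenths of a kcal/mol.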